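In `CC(C)[C:4]#[CH:2].C[BH:9]C>>CC(C)/[CH:4]=[CH:2]/[B:9](C)C`, the reacting atoms of the alkyne are C2, the terminal carbon, which carries one hydrogen, and C4, the internal carbon, which carries an isopropyl group. The branching carbon of that group stands directly on C4 and bears two methyl groups. The second molecule is dimethylborane, a monomeric borane: its boron, B9, carries two methyl groups and the hydrogen H9. In one step, two bonds form and one breaks: boron attaches to the terminal carbon as C2-B9 forms, the hydrogen leaves boron as B9-H9 breaks, and that hydrogen attaches to the internal carbon as C4-H9 forms. The triple bond of the alkyne becomes a double bond. In the product, an alkenylborane, C2 bears the dimethylboryl group and its original hydrogen, C4 bears the former H9 and the isopropyl group, and the boryl and isopropyl groups are drawn on opposite sides of the new double bond.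

Of this reaction's class 32 reactions are computed by us and summarised on a card (the numbers of one class's reactions, counted together); each is, as drawn, a hydroboration of an alkyne by a free monomeric borane, boron and hydrogen adding to one side over four centres; these reactions all pair a terminal alkyne with dimethylborane, or methoxyethyne with catecholborane; where a reaction has more than one path, the card counts the one that forms the new stereogenic double bond in the (E) form. Electronic energies throughout, at ωB97M-V/def2-TZVP//B3LYP-D3(BJ)/def2-SVP in the gas phase; barriers are measured from the separated molecules. The card's barriers have a median of 1.6 kcal/mol; eight of ten lie between 0.0 kcal/mol and 3.4 kcal/mol. Estimating each member by the median of all the others gives a mean absolute error of 1.6 kcal/mol, and 84% of the members come out within two kcal/mol. For this reaction, left out of the count, the card says 1.6 kcal/mol. Computed, this reaction's barrier comes to 0.0 kcal/mol. Of the card's barriers eight in ten fill a range, and this one lies at its lower edge, within 0.1 kcal/mol of that end. Estimate and calculation lie 1.6 kcal/mol apart, the estimate too high; on the mean the card errs by 1.6 kcal/mol, so this miss is about as large. At the saddle point, in eight of ten of the card's reactions C2-B9 measures between 1.74 Å and 1.82 Å; the card's estimate is 1.77 Å, the calculated length 1.76 Å; in eight of ten of the card's reactions C4-H9 measures between 1.85 Å and 1.97 Å; the card's estimate is 1.87 Å, the calculated length 1.87 Å; in eight of ten of the card's reactions B9-H9 measures between 1.23 Å and 1.25 Å; the card's estimate is 1.25 Å, the calculated length 1.25 Å.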